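`C[B:2](C)[CH2:6][C:7](c1cccc(Cl)c1)=[O:4]`

B2-O4 forms in `C[B:2](C)[CH2:6][C:7](c1cccc(Cl)c1)=[O:4]>>C[B:2](C)[O:4][C:7](c1cccc(Cl)c1)=[CH2:6]`. B2-C6 breaks in the same reaction. As drawn, from left to right, this step is a 1,3-shift of boron from carbon to oxygen in an alpha-boryl ketone. The reactant is a ketone: the carbonyl carbon C7 carries O4 by a double bond and has two further neighbours, the methylene carbon C6 and a benzene ring. That ring bears a chlorine atom meta to the ring carbon attached to C7, and the ring and its chlorine are drawn unchanged on both sides of the reaction. C6 links C7 to boron and carries two hydrogens. B2 has three carbon neighbours, namely two methyl groups and C6, and it has no bond to O4 in the reactant. The reacting atoms thus form an open chain of four atoms, B2, C6, C7 and O4, with boron at one end and oxygen at the other. The two methyl groups remain on B2, and C6 keeps both its hydrogens. No atom enters or leaves, and neither side carries a formal charge. Two further bonds of the chain change as the boron shifts. C6-C7 rises to a double bond. C7-O4 drops to a single bond. In the product, oxygen bears the boron: B2 holds O4 and the two methyl groups, O4 bridges B2 and C7, and C6 is now the methylene end of a new carbon-carbon double bond at C7, which retains the benzene ring. Electronic energies in the gas phase, barriers from the reactant at its lowest located minimum; both levels on geometries from B3LYP-D3(BJ)/def2-SVP. This step's barrier reads 9.7 kcal/mol at B3LYP-D3(BJ)/def2-SVP and 11.4 kcal/mol at B3LYP-D3(BJ)/def2-TZVP, a move by +1.7 kcal/mol. In its class, 64 steps computed alike, the same change comes to +1.4 kcal/mol in the median and to between +0.7 kcal/mol and +1.7 kcal/mol in eight of ten: this step lies at the upper edge of that span. For a next step of this class computed alike: add the class's median to the barrier at B3LYP-D3(BJ)/def2-SVP and allow for 0.7 kcal/mol: in eight of ten or more of these steps the sum lay that near the barrier at B3LYP-D3(BJ)/def2-TZVP. This step's own sum, 11.1 kcal/mol, misses its barrier at B3LYP-D3(BJ)/def2-TZVP by 0.3 kcal/mol: within the allowance; without the median added the miss is 1.7 kcal/mol; this step is one of the 64 steps counted.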